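The groups on and next to the reacting atoms can be read off the drawing: `CCC(=O)C[CH2:5][C:2](C)(C)[S@@:9](C)=[O:7]>>CCC(=O)C[CH:5]=[C:2](C)C.C[S:9][OH:7]`. As drawn, from left to right, this step is a sulfoxide syn elimination. In the reactant, C2 carries two methyl groups, the sulfur S9 and C5. S9 bears a methyl group and the oxygen O7, drawn with a double bond, and the drawing specifies its configuration. C5 is a methylene carbon: it bears H5 and another hydrogen, and it is joined to C2 and to a second methylene group, which stands on the carbonyl carbon of an ethyl ketone. H5 passes from C5 to O7: the H5-C5 bond breaks and the H5-O7 bond forms. C2-S9 breaks, and C5-C2 rises to a double bond. One product is the ketone `CCC(=O)C[CH:5]=[C:2](C)C`, in which C2 bears two methyl groups and C5 bears one hydrogen and the methylene group next to the carbonyl carbon. The other is `C[S:9][OH:7]`, in which S9 bears a methyl group and a single bond to O7, and O7 carries the former H5. No structure was relaxed in a solvent model: each such model acts on the gas-phase geometries as they are; the zero of every barrier is the reactant at its lowest located minimum; one level serves throughout, B3LYP-D3(BJ)/def2-SVP, and the energies are electronic. This step's barrier is 23.7 kcal/mol in the gas phase and 24.2 kcal/mol in a conductor-like polarizable continuum model of toluene: the change of medium shifts the barrier by +0.5 kcal/mol. Looking at all 106 counted steps of this class, this change of medium moves the barrier by +1.1 kcal/mol in the median; +0.4 kcal/mol to +1.6 kcal/mol covers eight of ten steps; this step belongs to those counted and lies within that span. As for a further step of this class, to get the barrier in the conductor-like model of toluene, add 1.1 kcal/mol to the one in the gas phase; the margin that goes with the estimate is 0.7 kcal/mol, the span's greatest distance from the median; such a margin leaves the continuum model's own error aside; with 0.7 kcal/mol of margin on 1.1 kcal/mol, eight cases of ten share the sign of the shift, while its size runs from +0.4 kcal/mol to +1.6 kcal/mol. Worked through for this step, 23.7 kcal/mol plus 1.1 kcal/mol equals 24.8 kcal/mol, and the calculation in the conductor-like model of toluene has 24.2 kcal/mol, so that 0.6 kcal/mol lies between the two, inside the margin; had nothing been added, only 0.5 kcal/mol would lie between the two: this step is served better without the rule. With the geometries unchanged, a better level, ωB97M-V/def2-TZVP, gives this step a gas-phase barrier of 35.4 kcal/mol.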